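The question: follow the step `CC[S@H+:8][Si-:3](C1CC1)C1CC1>>CC[S:8][SiH:3](C1CC1)C1CC1` along its path from the reactant end to the product end, and give the height of its barrier.

Si3-H8 has to form and S8-H8 has to break; those are the two bonds that the drawing changes. As drawn, from left to right, this step is a shift of a hydrogen from sulfur to silicon in the Lewis adduct of a silylene with a single thiol molecule, the second half of the insertion into the S-H bond, computed in the gas phase.

In the reactant `CC[SH+:8][Si-:3](C1CC1)C1CC1`, S8 carries three partners: an ethyl group, H8 and Si3. S8 bears the formal positive charge. Si3 carries S8 and two cyclopropyl rings, each a ring of three carbon atoms, and it bears the formal negative charge. The structure on the left thus holds two formal charges on neighbouring atoms. In the product `CC[S:8][SiH:3](C1CC1)C1CC1`, S8 has the ethyl group and Si3 as its two partners and bears no formal charge. Si3 now has four partners, S8, the two cyclopropyl rings and the former H8, and it bears no formal charge either. S8 and Si3 are joined on both sides of the arrow. The ethyl group and both rings are drawn the same on the two sides. Only H8 changes its place, so the account of the step runs through the two bonds to that atom.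

Two conventions come in here. Unless the sentence names something else, read every energy as electronic energy at B3LYP-D3(BJ)/def2-SVP in the gas phase and every barrier as measured from the minimum at the reactant end of the path. The bond orders are of Wiberg's kind, in the IAO basis.

The path itself comes next. Along the path the bonds change in one stage. The bonds to look at are Si3-H8 and S8-H8: 5% into the stretch of the path in which the bonds change, the electronic energy at B3LYP-D3(BJ)/def2-SVP in the gas phase stands at 6.5 kcal/mol above the minimum at the reactant end of the path; Si3-H8 is 2.32 Å long (bond order 0.06), S8-H8 is 1.37 Å long (0.91).

Where does the transition state lie? The transition state lies at 61% of the stretch of the path in which the bonds change.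

How high is the barrier? The calculation gives a barrier of 12.5 kcal/mol above the minimum at the reactant end of the path, in electronic energy at B3LYP-D3(BJ)/def2-SVP in the gas phase, with a barrier of 15.1 kcal/mol above the minimum at the reactant end of the path, in electronic energy at ωB97M-V/def2-TZVP//B3LYP-D3(BJ)/def2-SVP in the gas phase beside it.

How far have the two bonds come at the transition state? At the transition state the two forming and breaking bonds stand, on average, at 56% of their change in bond order; under 40% counts as early and over 60% as late, so it is central; the per cent of the stretch measures something else, the place on the way.

At the transition state, the bonds to read are again Si3-H8 and S8-H8: 61% into the stretch of the path in which the bonds change, the electronic energy at B3LYP-D3(BJ)/def2-SVP in the gas phase stands at 12.5 kcal/mol above the minimum at the reactant end of the path; Si3-H8 is 1.68 Å long (bond order 0.50), S8-H8 is 1.61 Å long (0.45).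

At 61% of that stretch the path is not yet at its end: the energy there lies 60.4 kcal/mol above the minimum at the product end of the path. The step as a whole has a -47.9 kcal/mol reaction energy between the minima at the two ends of the path, in electronic energy at B3LYP-D3(BJ)/def2-SVP in the gas phase.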